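`C[C:1](=[CH:7]/[CH3:3])/[CH:2]=[CH:9]/c1ccccc1`

We have a phenyl ring on C9, a methyl group on C1, and on C7 a methyl carbon, C3, with H3 among its hydrogens: `C[C:1](=[CH:7]/[CH3:3])/[CH:2]=[CH:9]/c1ccccc1>>C/[C:1]([CH:7]=[CH2:3])=[CH:2]/[CH2:9]c1ccccc1`. Let us read along the chain on the left. C3 sits on C7, C7 is doubly bonded to C1, C1 is singly bonded to C2, and C2 is doubly bonded to C9. The phenyl ring stands at the end of this diene, in conjugation with it. On the right, the former H3 sits on C9, the phenyl ring hangs on that saturated carbon, and C7 and C3 make up a terminal vinyl group. So H3-C3 breaks and H3-C9 forms. C3-C7 rises to a double bond and C1-C2 rises to a double bond, while C7-C1 drops to a single bond and C2-C9 drops to a single bond.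

The step drawn here, read from left to right, is a [1,5]-sigmatropic hydrogen shift.

How high is the barrier, and where does the step lead? Let us begin with a blind forecast from the structures. The forecaster expected the step to be clearly uphill. It reasoned that the reactant has its diene conjugated with the phenyl ring through C9. It argued that the product would give up this conjugation and, mistakenly, that it would also give up alkyl substitution on an alkene; in fact the diene carries as many alkyl groups in the product as in the reactant. The forecaster reasoned from hydrogen shifts in simple pentadienes for the barrier. The phenyl ring on C9 should help slightly at the receiving end. The uphill character and the need to reach the s-cis shape should push the barrier back up. The forecaster concluded that these effects would balance close to the pentadiene value.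

Let us agree on our terms: the setting, unless another is named: electronic energy, ωB97M-V/def2-TZVP//B3LYP-D3(BJ)/def2-SVP, the gas phase, with a barrier measured from the reactant at its lowest located minimum. For this saddle point the calculation gives a barrier of 40.0 kcal/mol at ωB97M-V/def2-TZVP//B3LYP-D3(BJ)/def2-SVP in the gas phase, in electronic energy, above the reactant at its lowest located minimum. The blind forecast of 36.0 kcal/mol for the barrier in electronic energy above the reactant at its lowest located minimum at ωB97M-V/def2-TZVP//B3LYP-D3(BJ)/def2-SVP in the gas phase turned out 4.0 kcal/mol too low.

Now we hold the structures fixed and swap the method. Level after level on the same structures (the saddle point and the minima on both sides, from B3LYP-D3(BJ)/def2-SVP), the barrier in electronic energy above the reactant at its lowest located minimum in the gas phase reads 38.2 kcal/mol at B3LYP-D3(BJ)/def2-SVP, 40.5 kcal/mol at B3LYP/6-31G(d), 39.4 kcal/mol at B3LYP-D3(BJ)/6-31G(d), 39.0 kcal/mol at B3LYP-D3(BJ)/def2-TZVP and 40.0 kcal/mol at ωB97M-V/def2-TZVP. We take the entries in turn: with B3LYP-D3(BJ)/def2-SVP as the reference, B3LYP/6-31G(d)//B3LYP-D3(BJ)/def2-SVP gives a barrier, counted from the reactant at its lowest located minimum, that is 2.3 kcal/mol higher, in electronic energy in the gas phase. Next, with B3LYP-D3(BJ)/def2-SVP as the reference, B3LYP-D3(BJ)/6-31G(d)//B3LYP-D3(BJ)/def2-SVP gives a barrier, counted from the reactant at its lowest located minimum, that is 1.2 kcal/mol higher, in electronic energy in the gas phase. And then, with B3LYP-D3(BJ)/def2-SVP as the reference, B3LYP-D3(BJ)/def2-TZVP//B3LYP-D3(BJ)/def2-SVP moves the barrier, counted from the reactant at its lowest located minimum, by no more than 0.8 kcal/mol, in electronic energy in the gas phase: the two values count as about the same.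

The last thing we vary is the medium. At B3LYP-D3(BJ)/def2-SVP, in electronic energy, a conductor-like polarizable continuum model of acetonitrile in place of the gas phase moves the barrier, counted from the reactant at its lowest located minimum, by 0.3 kcal/mol: the two values count as about the same. We swap the model: at B3LYP-D3(BJ)/def2-SVP, in electronic energy, the SMD (solvation model based on density) continuum model of acetonitrile in place of the gas phase moves the barrier, counted from the reactant at its lowest located minimum, by 0.4 kcal/mol: the two values count as about the same. Next, at B3LYP-D3(BJ)/def2-SVP, in electronic energy, a conductor-like polarizable continuum model of toluene in place of the gas phase moves the barrier, counted from the reactant at its lowest located minimum, by 0.2 kcal/mol: the two values count as about the same. And once more, at B3LYP-D3(BJ)/def2-SVP, in electronic energy, the SMD (solvation model based on density) continuum model of toluene in place of the gas phase moves the barrier, counted from the reactant at its lowest located minimum, by 0.3 kcal/mol: the two values count as about the same.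

Where does the step lead? We start from a 6.8 kcal/mol reaction energy at B3LYP-D3(BJ)/def2-SVP in the gas phase, in electronic energy, between the minima at the two ends of the path. We then have a 4.2 kcal/mol reaction energy at ωB97M-V/def2-TZVP//B3LYP-D3(BJ)/def2-SVP in the gas phase, in electronic energy, between the minima at the two ends of the path. We also write a 4.4 kcal/mol reaction energy at ωB97M-V/def2-TZVP//B3LYP-D3(BJ)/def2-SVP in the gas phase, in electronic energy, between the reactant and the product, each at its lowest located minimum. The blind forecast of 7.0 kcal/mol for the reaction energy in electronic energy between the reactant and the product, each at its lowest located minimum at ωB97M-V/def2-TZVP//B3LYP-D3(BJ)/def2-SVP in the gas phase turned out 2.6 kcal/mol too high.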